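In `O=CC(=C)[C@@H]1[C@](C)([C@H]2OC([C:4](=[CH2:1])[C@@H]([C@@H]1OC(=O)[C@@](C)(CC)O)[C@@H]2OC(C)=O)=O)[C@@H]1CO1.C[CH:3]C>>O=C1O[C@@H]2[C@@](C)([C@@H](C(C=O)=C)[C@@H](OC([C@](O)(CC)C)=O)[C@@H]([C@@H]2OC(=O)C)[C:4]1[CH2:1][CH:3](C)C)[C@@H]1CO1`, the methylene carbon C1 is double-bonded to C4, and C4 carries the carbonyl carbon of a cyclic ester. The other neighbour of C4 is a ring carbon bearing one hydrogen, flanked by two carbons that each carry an ester oxygen. C1 bears two hydrogens and no other group. C3 is the radical carbon of the isopropyl radical and carries two methyl groups. Elsewhere the substrate holds an epoxide and a second methylene group beside an aldehyde group, and the drawn step leaves both unchanged. The step is an addition of a carbon radical to the unsubstituted end of an alkene that bears a carbonyl group. In the drawn product, C1-C3 forms and C1-C4 drops to a single bond, and C4 is the radical carbon.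

Two questions arise from this drawing. How far apart are C1 and C3 at the transition state, and how far has C1-C4 stretched there? The calculation places C1-C3 at 2.41 Å in the transition state, beside C1-C4 at 1.35 Å at the saddle. For comparison, the alkene bond of the substrate appears as C1-C4 at 1.33 Å at the path's start. On the other side of the step stand C1-C3 at 1.55 Å at the end of the path and C1-C4 at 1.49 Å at the product end.

How high is the barrier to this bond formation? Energies enter here; the zero is the complex of both partners, with gas-phase electronic energy. Both geometries and energies were computed with a neural network potential, OrbMol v2. The step faces a 1.2 kcal/mol barrier. What is the energy balance of the whole step? The calculation assigns it a -30.5 kcal/mol reaction energy, from start to end of the path. Only one starting conformer and arrangement of the partners was followed. The potential was fitted to ωB97M-V in def2-TZVPD.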